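Start with the two sets of structures as drawn. The cyano member is `N#C[C:9]([CH:4]=[CH2:2])=[CH2:3].C/[CH:7]=[CH:6]/[N+](=O)[O-]>>C[C@H:7]1[CH2:2][CH:4]=[C:9](C#N)[CH2:3][C@@H:6]1[N+](=O)[O-]`, and the methyl member is `C[C:9]([CH:4]=[CH2:2])=[CH2:3].C/[CH:7]=[CH:6]/[N+](=O)[O-]>>C[C:9]1=[CH:4][CH2:2][C@H:7](C)[C@@H:6]([N+](=O)[O-])[CH2:3]1`. In both, a diene meets the same nitroalkene `C/[CH:7]=[CH:6]/[N+](=O)[O-]`. Two bonds form, C2-C7 and C3-C6, and a six-membered carbon ring results. The group that varies stands on C9. C9 itself takes on no new bond, but it is joined directly to C3, one of the two diene ends. The nitro group stands on C6 and a methyl group on C7. In the product the varied group and the nitro group are separated by the C3 methylene.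

From the structures one would expect the nitroalkene to take up electrons from the diene on the way to the ring. The forecaster reasoned that a methyl group on the diene should feed this flow and that a cyano group should work against it. It reasoned further that the orientation drawn should suit the cyano diene, and that this should shrink the gap between the two members but should stop short of reversing their order. The forecaster expected the methyl member to have the lower barrier.

For the energies, barriers are counted from the separated molecules; unless something else is named they are given in electronic energy, in the gas phase, at ωB97M-V/def2-TZVP//B3LYP-D3(BJ)/def2-SVP. On the order of the two members, the blind forecast that the methyl member would have the lower barrier holds: the barrier in electronic energy above the separated molecules at ωB97M-V/def2-TZVP//B3LYP-D3(BJ)/def2-SVP in the gas phase for the methyl member, 17.7 kcal/mol, is lower than that for the cyano member, 19.0 kcal/mol. The blind forecast of 3.0 kcal/mol for the gap by which the methyl member would lie below the other, both barriers taken in electronic energy above the separated molecules at ωB97M-V/def2-TZVP//B3LYP-D3(BJ)/def2-SVP in the gas phase, came out 1.7 kcal/mol too large, which counts as a hit. Set side by side, the barrier in electronic energy above the separated molecules at ωB97M-V/def2-TZVP//B3LYP-D3(BJ)/def2-SVP in the gas phase of the cyano member lies 1.3 kcal/mol above that of the methyl member.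

Now the two saddle points, both endo, each with a ring of six reacting atoms. C3 is the diene end next to the varied group. The bond to ask about at once is C3-C6. In the optimised structures C3-C6 at the transition state of the methyl member, 2.38 Å, is longer than that bond at the transition state of the cyano member, 2.29 Å. At the other diene end, C2-C7 at the transition state of the cyano member, 2.24 Å, is longer than that bond at the transition state of the methyl member, 2.13 Å. Within the cyano member, C2-C7 at the transition state of the cyano member, 2.24 Å, is shorter than C3-C6, 2.29 Å, and within the methyl member, C2-C7 at the transition state of the methyl member, 2.13 Å, is shorter than C3-C6, 2.38 Å.

How far has each new bond come? Here bond orders are Wiberg bond orders in the IAO basis, at B3LYP-D3(BJ)/def2-SVP. For the bond beside the varied group, the share of its change in bond order that C3-C6 has made at the transition state of the methyl member, 26%, and that at the transition state of the cyano member, 31%, are about the same. For the remote one, the share of its change in bond order that C2-C7 has made at the transition state of the cyano member, 35%, is smaller than that at the transition state of the methyl member, 41%. The calculation also finds that C2-C7 and C3-C6 are about equally far along at the transition state of the cyano member. As to the place on the path, the transition state is early in both members.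

Where the step ends is the next thing to look at: the reaction energy in electronic energy between the separate, relaxed molecules of the two sides at ωB97M-V/def2-TZVP//B3LYP-D3(BJ)/def2-SVP in the gas phase for the methyl member, -49.7 kcal/mol, and that for the cyano member, -49.5 kcal/mol, are about the same.

Which distance at the transition state goes with the barrier in this pair?

In this pair the lower barrier in electronic energy above the separated molecules at ωB97M-V/def2-TZVP//B3LYP-D3(BJ)/def2-SVP in the gas phase goes with the longer C3-C6 distance at the transition state.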